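Look at the reactant, `CCOC(=O)[CH2:5][C:9](=O)[CH:1]=[N+:4]=[N-:3]`, and read what sits where. C9 is a ketone carbon. On one side it carries the methylene C5, which leads on to an ethyl ester group. On the other side it carries C1, a carbon with one hydrogen that holds the diazo unit through N4, with N3 at the outer end. Now look at the products, `CCOC(=O)[CH2:5][CH:1]=[C:9]=O` and `[N:4]#[N:3]`. What has to happen? C1-N4 breaks, N3-N4 rises to a triple bond, and the two nitrogens leave as one molecule. C5-C9 breaks and C5-C1 forms, so the methylene with its ester arm moves from the ketone carbon to its neighbour. C9-C1 rises to a double bond, and C9 ends as the middle carbon of a ketene. With the labels in place the whole step is `CCOC(=O)[CH2:5][C:9](=O)[CH:1]=[N+:4]=[N-:3]>>CCOC(=O)[CH2:5][CH:1]=[C:9]=O.[N:4]#[N:3]`.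

You now have one step with three bonds made or broken. How high is its saddle point above the reactant? And how does that height come out when you change the level while keeping the structures? Before any energy you need the convention: what follows is electronic energy at B3LYP-D3(BJ)/def2-SVP in the gas phase wherever nothing else is named, with each barrier counted from the reactant at its lowest located minimum. The geometries come from that level alone, and every other level is a single point on them.

Take the barriers in turn, starting with the geometry's own level. For the climb to this saddle point, keeping the structures of the saddle point and of the minima on both sides as B3LYP-D3(BJ)/def2-SVP gave them, the barrier in electronic energy above the reactant at its lowest located minimum in the gas phase is 48.2 kcal/mol at B3LYP-D3(BJ)/def2-SVP, 48.1 kcal/mol at B3LYP/def2-SVP, 45.0 kcal/mol at B3LYP-D3(BJ)/6-31G(d) and 40.4 kcal/mol at M06-2X/6-311+G(d,p).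

What about the two sides of the step? On the geometry's own level you find a reaction energy in electronic energy between the separate, relaxed molecules of the two sides at B3LYP-D3(BJ)/def2-SVP in the gas phase that comes to -21.1 kcal/mol. The next level has a reaction energy in electronic energy between the separate, relaxed molecules of the two sides at B3LYP/def2-SVP//B3LYP-D3(BJ)/def2-SVP in the gas phase that comes to -24.4 kcal/mol. With the other basis set comes a reaction energy in electronic energy between the separate, relaxed molecules of the two sides at B3LYP-D3(BJ)/6-31G(d)//B3LYP-D3(BJ)/def2-SVP in the gas phase that comes to -22.0 kcal/mol. The last level in the row yields a reaction energy in electronic energy between the separate, relaxed molecules of the two sides at M06-2X/6-311+G(d,p)//B3LYP-D3(BJ)/def2-SVP in the gas phase that comes to -31.4 kcal/mol.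

Now set each barrier against that of the geometry's own level, in the same order. To begin, in electronic energy in the gas phase, the change from B3LYP-D3(BJ)/def2-SVP to B3LYP/def2-SVP//B3LYP-D3(BJ)/def2-SVP moves the barrier, counted from the reactant at its lowest located minimum, by 0.1 kcal/mol, which counts as about the same. Next, in electronic energy in the gas phase, the change from B3LYP-D3(BJ)/def2-SVP to B3LYP-D3(BJ)/6-31G(d)//B3LYP-D3(BJ)/def2-SVP lowers the barrier, counted from the reactant at its lowest located minimum, by 3.3 kcal/mol. And finally, in electronic energy in the gas phase, the change from B3LYP-D3(BJ)/def2-SVP to M06-2X/6-311+G(d,p)//B3LYP-D3(BJ)/def2-SVP lowers the barrier, counted from the reactant at its lowest located minimum, by 7.8 kcal/mol.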